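`CC(=O)N1CCC(C(=O)N(CC[CH2:2][N:1]2[CH2:5][CH2:7][CH:4]([S@+:8]([O-])c3ccc(F)cc3)[CH2:3][CH2:6]2)c2ccc(Cl)c(Cl)c2)CC1`

On both sides of this step every bond stays in place, the sulfoxide sulfur S8 keeps its configuration, and the same substituents hang on the same ring atoms. The molecule is `CC(=O)N1CCC(C(=O)N(CC[CH2:2][N:1]2[CH2:5][CH2:7][CH:4]([S@+:8]([O-])c3ccc(F)cc3)[CH2:3][CH2:6]2)c2ccc(Cl)c(Cl)c2)CC1`. The part in motion is the piperidine ring N1-C5-C7-C4-C3-C6, closed by the bond from C6 back to N1. Four of its carbons, C3, C5, C6 and C7, are methylene groups. C4 carries S8, which holds an oxygen and a fluorophenyl ring. N1 carries C2, the end of a chain leading to an amide nitrogen; that nitrogen bears a dichlorophenyl ring and the carbonyl of another piperidine, itself capped by an acetyl group. The step is a piperidine ring passing out of its chair. The drawing leaves several matters open. Which of the substituents on S8 and C2 stands axial in the chair? What shape lies beyond it? Does N1 stay pyramidal along the way? Is this chair the lower of the pair? How much energy does the crossing take? The origin of the coordinates and energies is OrbMol v2 (a neural network potential). In the chair, S8 on C4 is equatorial and C2 on N1 is axial. Whether this chair is the lower of the two was not computed. The ring begins as a chair and finishes as a twist-boat. In the chair the ring's puckering amplitude is 0.56 Å, at the top 0.54 Å, in the twist-boat 0.76 Å. The sum of the three bond angles at N1 is about 335° in the chair, 342° at the top and about 335° in the twist-boat. Barriers start from the first minimum, as gas-phase electronic energy, unless said otherwise. The crossing costs a 10.5 kcal/mol barrier in electronic energy. The path was traced from a single initial conformer. Alongside it stands 10.3 kcal/mol as the free energy of activation at 298 K (low modes after Grimme). The end lies 6.7 kcal/mol above the start in electronic energy. In free energy at 298 K the end lies at 6.3 kcal/mol against the start. The account closes with 3.8 kcal/mol in electronic energy for the reverse step. The potential was trained to match ωB97M-V/def2-TZVPD. All of these figures belong to the single path traced here through the ring. Other ways out of this chair, and the other chair, were not computed.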